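The forecaster could see the structures of this step and which bonds change, and it could see no number from the calculation. This is the step as drawn, with the substrate and the pyridone on the left: `n1(c(=O)[nH]c2c(c1=O)nc(-c1ccc(cc1)S(NC[C@]([O-:4])(OCC(F)(F)F)[NH+:10]1CCCC1)(=O)=O)[nH]2)CCC.[c:9]1(=[O:2])cccc[nH:8]1>>[C@@](CNS(=O)(=O)c1ccc(-c2[nH]c3[nH]c(n(CCC)c(c3n2)=O)=O)cc1)(OCC(F)(F)F)([OH:4])[N:10]1CCCC1.[n:8]1cccc[c:9]1[OH:2]`

What do the structures themselves show? In the substrate, N10 carries H10 and a positive charge, and O4 carries a negative charge. N10 and O4 are bonded to one carbon, which also bears the trifluoroethoxy group and a methylene linked to the sulfonamide nitrogen. In the pyridone, H8 is bonded to N8, and O2 is double-bonded to C9. Two bonds form, O4-H8 and H10-O2, and two break, N10-H10 and N8-H8. In the products the former H8 is bonded to O4 and the former H10 to O2. In kind, the step is a proton relay via 2-pyridone that turns a zwitterionic tetrahedral adduct into the neutral one.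

What barrier should such a step have? The forecaster reasoned that separated charges on atoms bonded to the same carbon were very costly in the gas phase. It concluded that the zwitterion sat in a shallow well and that this well should fix the barrier.

What should the transition state look like? The forecaster expected the shift of H8 from N8 toward O4 to come first. It reasoned that this shift should make O2 more basic and let O2 pull H10 from N10. N8-H8 should be moderately stretched at the transition state. H10-O2 should be long there but well developed, and the forecaster thought the acidic ammonium proton the reason.

How much energy is at stake? Coordinates and energies come from OrbMol v2 (a neural network potential). Barriers start from the minimum at the start of the path, as gas-phase electronic energy; in that minimum the molecules lie together as a single complex. The step has a reaction energy of -1.4 kcal/mol between the two end minima, where the products remain together as one complex. For the climb itself the calculation shows a barrier of 4.1 kcal/mol. The blind forecast of 2.0 kcal/mol for the barrier turned out 2.1 kcal/mol too low. The barrier is counted from a single conformer and arrangement of the partners, and a lower one is not ruled out.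

Now the geometry of the transition state. Bond orders are of Wiberg's kind, by GFN2-xTB.

What of H8, between N8 and O4? The optimised structures have N8-H8 at 1.05 Å at the start of the path, against N8-H8 at 1.35 Å in the transition state. The forecast of 1.20 Å for N8-H8 lay 0.15 Å too short. Bond orders on H8 come out as an N8-H8 bond order of 0.36 and an O4-H8 bond order of 0.50. On the O4 side the calculation places O4-H8 at 1.15 Å at the transition state and O4-H8 at 0.99 Å at the path's end.

What of H10, between N10 and O2? The bond to N10 shows N10-H10 of length 1.04 Å at the path's start and N10-H10 at 1.10 Å in the transition state. Bond orders around H10 and O2 come out as an N10-H10 bond order of 0.68, an H10-O2 bond order of 0.21 and an O2-C9 bond order of 1.36. On the O2 side stand H10-O2 at 1.01 Å at the product end of the path and H10-O2 at 1.46 Å in the transition structure. The forecast of 1.40 Å for H10-O2 came out 0.06 Å too short. The potential imitates ωB97M-V in def2-TZVPD. The energy of the saddle point was lowered by three tenths of a kcal/mol, to agree with DFT on like steps. Zero-point energy is missing from the electronic energies, while a hydrogen moves in this step.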